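`Cl[C:7]#[N+:2][O-:8].COC(=O)[C:4](OC(C)=O)=[CH2:1]`

Five atoms carry all the change in this step: C7, N2 and O8 of `[O-][N+]#CCl`, and C4 and C1 of the alkene `C=C(OC(C)=O)C(=O)OC`. At the saddle point these reacting atoms form a ring of five atoms, with the carbonyl group of the methyl ester s-cis to the C4-C1 double bond. Written with its labels, the step is `Cl[C:7]#[N+:2][O-:8].COC(=O)[C:4](OC(C)=O)=[CH2:1]>>COC(=O)[C@:4]1(OC(C)=O)[C:7](Cl)=[N:2][O:8][CH2:1]1`.

The drawn structures tell what has to happen. C7-C4 forms and O8-C1 forms, two new bonds in the same step. C7-N2 drops to a double bond, and C4-C1 drops to a single bond. C7 keeps its chlorine. C4 keeps both the methyl ester group and the acetoxy group and becomes a carbon with four different neighbours in the product `COC(=O)[C@@:4]1(OC(C)=O)[CH2:1][O:8][N:2]=[C:7]1Cl`. C1 is the methylene end of the alkene and ends up bonded to oxygen.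

The saddle point and the minima on both sides were optimised at B3LYP-D3(BJ)/def2-SVP in the gas phase, and the other levels are single points on those structures. For somebody who wants to read a barrier out of a paper, the questions are plain. How high is the climb to this saddle point? Which number does each level give for it? How many kilocalories lie between one level and the geometry's own?

A word on conventions comes before any energy: what follows is electronic energy at B3LYP-D3(BJ)/def2-SVP in the gas phase wherever nothing else is named, with each barrier counted from the separated molecules.

As for the climb itself, keeping the structures of the saddle point and of the minima on both sides as B3LYP-D3(BJ)/def2-SVP gave them, the barrier in electronic energy above the separated molecules in the gas phase is 5.1 kcal/mol at B3LYP-D3(BJ)/def2-SVP, 2.8 kcal/mol at B3LYP-D3(BJ)/6-31G(d) and 8.1 kcal/mol at PBE0-D3(BJ)/def2-TZVP.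

The energy of the whole step comes next. The geometry's own level has a reaction energy in electronic energy between the separate, relaxed molecules of the two sides at B3LYP-D3(BJ)/def2-SVP in the gas phase that comes to -50.2 kcal/mol. The second level yields a reaction energy in electronic energy between the separate, relaxed molecules of the two sides at B3LYP-D3(BJ)/6-31G(d)//B3LYP-D3(BJ)/def2-SVP in the gas phase that comes to -55.4 kcal/mol. The third level returns a reaction energy in electronic energy between the separate, relaxed molecules of the two sides at PBE0-D3(BJ)/def2-TZVP//B3LYP-D3(BJ)/def2-SVP in the gas phase that comes to -53.5 kcal/mol.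

Now the differences in the barrier, in the same order of levels. Set against B3LYP-D3(BJ)/def2-SVP, B3LYP-D3(BJ)/6-31G(d)//B3LYP-D3(BJ)/def2-SVP lowers the barrier, counted from the separated molecules, by 2.3 kcal/mol, both in electronic energy in the gas phase. Set against B3LYP-D3(BJ)/def2-SVP, PBE0-D3(BJ)/def2-TZVP//B3LYP-D3(BJ)/def2-SVP raises the barrier, counted from the separated molecules, by 3.0 kcal/mol, both in electronic energy in the gas phase.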